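`C[C:7](=O)[CH:5](C)/[N:6]=[CH:2]\O`

Bonds to make and break, for my notes: C2-C7 and C7-C5, in this reaction: `C[C:7](=O)[CH:5](C)/[N:6]=[CH:2]\O>>C[C:7](=O)[CH:2](O)/[N:6]=[CH:5]\C`. In this step a carbon-carbon bond forms, a carbon-carbon bond breaks, a carbon-nitrogen single bond becomes a double bond and a carbon-nitrogen double bond becomes a single bond; the steps of its class, steps that start from one molecule, taken from two public data sets and computed anew, all share this pattern of bonds between the same elements. The sorting looks at the changing bonds and at which of them share an atom, at nothing beyond in the molecule; the members hold up to 10 non-hydrogen atoms. Start with the reactant, an open chain. C7 is a ketone carbon: doubly bonded to its oxygen, with a methyl group and C5 as its other neighbours. C5 is a saturated carbon carrying one hydrogen, a methyl group, C7 and N6. N6 has no hydrogen and only two neighbours, C5 through a single bond and C2 through a double bond. C2 carries one hydrogen and a hydroxyl group. C2 and C7 are unbonded here, with N6 and C5 lying between them along the chain. At the saddle point, C2, C7, C5 and N6 form a ring of four atoms. C2-C7 forms and C7-C5 breaks, while C5-N6 rises to a double bond and C2-N6 drops to a single bond. The product is an open chain too, with the acetyl group on C2: C2 is now a saturated carbon bearing hydrogen, hydroxyl, N6 and C7, and C5 bears hydrogen and methyl and is doubly bonded to N6. B3LYP-D3(BJ)/def2-SVP, gas phase, for energies, geometries and harmonic frequencies alike; in this class one molecule passes through the saddle point, and both barriers count from the minimum at the reactant end of the path. A barrier with zero-point energy is the electronic barrier plus the change in the energy that vibrations retain at absolute zero. -2.9 kcal/mol: that is the correction of this step, whose barrier is 74.1 kcal/mol in electronic energy and 71.2 kcal/mol with zero-point energy. 139 steps counted for the class: a median correction of -2.6 kcal/mol, four in five between -3.7 kcal/mol and -1.7 kcal/mol; this step's correction lies inside that range. For a further step of the class: its electronic barrier less 2.6 kcal/mol, margin 1.1 kcal/mol: enough in at least four of five counted steps. The rule's answer for this step is 71.5 kcal/mol, the calculated barrier 71.2 kcal/mol; they part by 0.3 kcal/mol: inside the margin.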